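`c1ccc([CH:6]=[N+:9]=[N-:4])cc1.C1CC1[C:2]#[CH:1]>>c1ccc([C@H:6]2[N:9]=[N:4][CH:1]=[C:2]2C2CC2)cc1`

`CN(C)C(=O)[CH:6]=[N+:9]=[N-:4].C1CC1[C:2]#[CH:1]>>CN(C)C(=O)[C@H:6]1[N:9]=[N:4][CH:1]=[C:2]1C1CC1`

The pair shown is made of two reactions of a single class: from left to right as drawn, a 1,3-dipolar cycloaddition of a diazo compound to an alkyne each time.

Both reactions share their alkyne: in the phenyl member and in the dimethylcarbamoyl member alike, the left-hand side holds a terminal alkyne whose carbon C2 carries a cyclopropyl group and whose carbon C1 carries a hydrogen. Its partner on the left-hand side is a diazo compound with the chain C6, N9, N4, in which N9 bears a formal positive charge and N4 a formal negative charge. The right-hand side of each reaction is one molecule with a ring of five atoms: C6, N9, N4, C1 and C2. The formal charges are gone there. Two new bonds close this ring: C6-C2 forms and N4-C1 forms. No bond is lost. C6-N9 drops to a single bond, and C2-C1, a triple bond on the left, is drawn as a double bond on the right. The one group that is changed is the substituent on C6: a phenyl group in the phenyl member, and a dimethylcarbamoyl group, joined through its carbonyl carbon, in the dimethylcarbamoyl member. On both sides of each reaction this group stands directly on C6, an atom whose bonds change; on the right, C6 is the ring carbon bonded to N9 and C2, and it also carries a hydrogen.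

Lower means further towards the negative; at 1.0 kcal/mol or less apart, two reaction energies are too close to call; one definition serves both members: right-hand side less left-hand side, taken between the separate, relaxed molecules of the two sides; reactants and products keep their gas-phase structures, and the solvent model is applied to these in a single-point calculation; only the medium changes; the reaction energies stay electronic and at B3LYP-D3(BJ)/def2-SVP.

In the gas phase, -49.3 kcal/mol is computed as the reaction energy of the phenyl member, -50.3 kcal/mol as that of the dimethylcarbamoyl member; with a difference of 1.0 kcal/mol no lower member is named.

In a conductor-like polarizable continuum model of acetonitrile the phenyl member shows a reaction energy of -50.8 kcal/mol, the dimethylcarbamoyl member one of -49.2 kcal/mol: the phenyl member is lower in reaction energy by 1.6 kcal/mol.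

Run the dimethylcarbamoyl member's reaction forwards and the phenyl member's backwards, on paper: the energy of that exchange is the dimethylcarbamoyl member's reaction energy less the phenyl member's.

The step from the gas phase to the conductor-like model of acetonitrile changes the reaction energy of the phenyl member by -1.5 kcal/mol and that of the dimethylcarbamoyl member by +1.1 kcal/mol; that takes the difference from -1.0 kcal/mol to +1.6 kcal/mol: a change of 2.6 kcal/mol.

From 315 reactions of this class 329 pairs were formed and counted: a pair's difference changes by a median of 0.6 kcal/mol, against 1.0 kcal/mol for a reaction energy alone, both as sizes; in eight pairs out of ten the change is 1.6 kcal/mol or less; for the 261 pairs that can be ranked in the gas phase, the ranking in the conductor-like model of acetonitrile is the same in 227, reversed in none and too close to call in 34; this pair was itself counted.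

If a further pair from the class is to be judged, take the difference as it stands in the gas phase and use that value in the conductor-like model of acetonitrile: eight pairs out of ten stay within 1.6 kcal/mol; the lower member stays the lower in 227 of 261 pairs that can be ranked; the 0.6 kcal/mol of a difference compares with 1.0 kcal/mol for a reaction energy on its own: larger, though not double; whether the continuum model is right in itself, these counts do not say.

This pair: a change of 2.6 kcal/mol in the difference, outside the 1.6 kcal/mol that covers eight pairs in ten; no ranking can be given in the gas phase; in the conductor-like model of acetonitrile the phenyl member is the lower.

How often such an estimate holds was counted on some computed cases of the class; for further cases it may hold less often.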